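Start with the groups at the reacting atoms, and read them off the reaction as drawn: `C[C:6]([CH3:4])=[CH:8][N-:1][N+:2]#[C:7]C(F)F>>C[C:6](=[CH2:4])/[CH:8]=[N:1]\[N:2]=[CH:7]\C(F)F`. As drawn, from left to right, this step is a [1,6] shift of hydrogen from a methyl group, cis to the dipole on the far carbon of the vinyl group, to the nitrile carbon of an N-vinyl nitrile imine, giving an azine. This shift is one of two rival steps of this nitrile imine, and this calculation does not show it to beat the other, ring closure to a 4H-pyrazole.

What sits at C7, the atom that receives the hydrogen? It bears the difluoromethyl group and is triply bonded to N2, which carries the formal positive charge. N2 is joined to N1, which carries the formal negative charge. What lies at the other end of the chain? N1 is joined to C8, a carbon with one hydrogen, and C8 is double-bonded to C6, which bears two methyl groups. One of these is C4, and it holds H4.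

Which bonds change? The H4-C4 bond breaks and the H4-C7 bond forms. What does the azine look like? It has no formal charges, C7 bears the former H4 and the difluoromethyl group, and the bond from C7 to N2 is double. At the far end, C4 is a methylene end: C4-C6 rises to a double bond, C6-C8 drops to a single bond, and C8-N1 rises to a double bond.

The structures are the gas-phase ones throughout, and a solvent model is laid on them in single-point calculations; the barriers told here are electronic energies, all at B3LYP-D3(BJ)/def2-SVP; as its zero a barrier has the reactant at its lowest located minimum. For this step a barrier of 24.5 kcal/mol in the gas phase stands beside one of 24.2 kcal/mol in a conductor-like polarizable continuum model of acetonitrile; the shift with the change of medium is -0.3 kcal/mol. Taking the 99 counted steps of the class together, a median shift of -0.7 kcal/mol is found, and a span of -1.1 kcal/mol to -0.3 kcal/mol for eight of ten; this step belongs to those counted and lies at the upper edge of that span. For a further step that belongs to this class, to get the barrier in the conductor-like model of acetonitrile, take 0.7 kcal/mol off the one in the gas phase, plus or minus 0.4 kcal/mol, the span's greatest distance from the median; no error of a continuum model is in that margin, only the spread of the shift; more than half of the median shift is margin here (0.4 kcal/mol of 0.7 kcal/mol): the direction carries to a further step, the size much less so. Worked through for this step, 24.5 kcal/mol less 0.7 kcal/mol equals 23.8 kcal/mol, while the conductor-like model of acetonitrile gives 24.2 kcal/mol; the two lie 0.4 kcal/mol apart, inside the margin; with nothing taken off the gap would be 0.3 kcal/mol: on this step the rule does worse than leaving the barrier as it is.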